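The reaction as drawn is `CS/[CH:5]=[CH:7]/[CH:3]=[CH2:9].COC(OC)[CH:2]=[O:4]>>COC(OC)[C@H:2]1[C@H:5](SC)[CH:7]=[CH:3][CH2:9][O:4]1`. A methylthio group sits on C5, at one end of the chain C5, C7, C3, C9, and C9 is a bare methylene end. C2 is an aldehyde carbon that carries the dimethoxymethyl group, and O4 is its oxygen. Two bonds form, C5-C2 and C9-O4. C7-C3 rises to a double bond, while C5-C7, C3-C9 and C2-O4 each drop to a single bond. As drawn, from left to right, this step is a hetero-Diels-Alder reaction of a diene with a heterodienophile. The transition state is exo, with dimethoxymethyl as the reference group.

How high is the barrier of this saddle point? Which kind of energy is meant, and from which zero is it counted? Here, unless something else is named, barriers are counted from the separated molecules and given in electronic energy, in the gas phase, at ωB97M-V/def2-TZVP//B3LYP-D3(BJ)/def2-SVP. On that footing the calculation finds a barrier that comes to 22.6 kcal/mol in electronic energy above the separated molecules at ωB97M-V/def2-TZVP//B3LYP-D3(BJ)/def2-SVP in the gas phase.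

Does that number survive once vibrations are counted? Zero-point energy brings a barrier that comes to 25.3 kcal/mol in electronic energy with zero-point energy above the separated molecules at ωB97M-V/def2-TZVP//B3LYP-D3(BJ)/def2-SVP in the gas phase. Enthalpy comes next, with a barrier that comes to 24.1 kcal/mol in enthalpy above the separated molecules at ωB97M-V/def2-TZVP//B3LYP-D3(BJ)/def2-SVP in the gas phase. For free energy the calculation has a barrier that comes to 40.2 kcal/mol in free energy (harmonic, 1 atm) above the separated molecules at ωB97M-V/def2-TZVP//B3LYP-D3(BJ)/def2-SVP in the gas phase.

What about the soft vibrations? The treatment after Grimme places each vibration's entropy between that of a harmonic oscillator and that of a free rotor, nearer the rotor the softer the vibration, while zero-point energy and enthalpy stay harmonic. That treatment yields a barrier that comes to 40.4 kcal/mol in free energy (low modes after Grimme, 1 atm) above the separated molecules at ωB97M-V/def2-TZVP//B3LYP-D3(BJ)/def2-SVP in the gas phase.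

The standard state still has to be named. Harmonic vibrations now give a barrier that comes to 38.3 kcal/mol in free energy (harmonic, 1 M) above the separated molecules at ωB97M-V/def2-TZVP//B3LYP-D3(BJ)/def2-SVP in the gas phase. The Grimme treatment gives a barrier that comes to 38.6 kcal/mol in free energy (low modes after Grimme, 1 M) above the separated molecules at ωB97M-V/def2-TZVP//B3LYP-D3(BJ)/def2-SVP in the gas phase.

Must the count begin at the separated molecules? Electronic energy from another starting point gives a barrier that comes to 25.1 kcal/mol in electronic energy above the complex of the two partners at ωB97M-V/def2-TZVP//B3LYP-D3(BJ)/def2-SVP in the gas phase. The free-energy count from the same complex is a barrier that comes to 29.0 kcal/mol in free energy (low modes after Grimme, 1 M) above the complex of the two partners at ωB97M-V/def2-TZVP//B3LYP-D3(BJ)/def2-SVP in the gas phase. How far apart do the two zeros lie? Counted from the complex of the two partners the barrier in electronic energy at B3LYP-D3(BJ)/def2-SVP in the gas phase is 5.4 kcal/mol higher than counted from the separated molecules. The depth of the complex is no sharp number here: in a double-zeta basis close partners borrow each other's basis functions, and that lowers both the complex and the transition state by a few kcal/mol against the separated molecules.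

Where does the step lead? It ends with a reaction energy of -24.7 kcal/mol in electronic energy between the minima at the two ends of the path at ωB97M-V/def2-TZVP//B3LYP-D3(BJ)/def2-SVP in the gas phase. The geometry level assigns it a reaction energy of -23.1 kcal/mol in electronic energy between the minima at the two ends of the path at B3LYP-D3(BJ)/def2-SVP in the gas phase.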